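You ask: how high is the barrier of this step, and which number deserves that name?

Look at the structures first. The azide `N#Cc1ccc([N:3]=[N+:2]=[N-:1])cc1` has its N3 on a benzene ring that carries a cyano group para to it, while N1 at the other end bears nothing. The alkyne `[CH:6]#[C:7]C1CC1` has a cyclopropyl group on C7 and a hydrogen on C6. Drawn as a whole, the step is `N#Cc1ccc([N:3]=[N+:2]=[N-:1])cc1.C1CC1[C:7]#[CH:6]>>N#Cc1ccc(-[n:3]2[n:2][n:1][cH:6][c:7]2C2CC2)cc1`. Two bonds form, N3-C7 and N1-C6, and a ring of five atoms closes. The cyclopropyl group ends up on C7, next to the aryl-bearing N3. The step drawn here, read from left to right, is a 1,3-dipolar cycloaddition of an azide to an alkyne.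

From these structures alone, a blind forecaster made two guesses. The forecaster reasoned that the azide must bend and the alkyne must distort before they bond. The forecaster thought the cyano group should ease the step slightly by pulling electron density from the azide. The forecaster expected a slight penalty from the cyclopropyl group standing next to the aryl group. For the overall change, the forecaster expected a strongly exothermic step because two pi bonds would be traded for two new single bonds.

Now to the height of the climb. For everything below, the level is ωB97M-V/def2-TZVP//B3LYP-D3(BJ)/def2-SVP in the gas phase, the energies are given in electronic energy and a barrier is counted from the separated molecules, unless something else is named. On that footing the calculation arrives at a barrier that comes to 18.8 kcal/mol above the separated molecules, in electronic energy at ωB97M-V/def2-TZVP//B3LYP-D3(BJ)/def2-SVP in the gas phase. The blind forecast of 27.0 kcal/mol for the barrier in electronic energy above the separated molecules at ωB97M-V/def2-TZVP//B3LYP-D3(BJ)/def2-SVP in the gas phase turned out 8.2 kcal/mol too high.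

One and the same saddle point carries other numbers, depending on the method that scores it. The barrier in electronic energy above the separated molecules in the gas phase, always with the saddle point and the minima on both sides as optimised at B3LYP-D3(BJ)/def2-SVP, comes to 12.5 kcal/mol at B3LYP-D3(BJ)/def2-SVP, 16.6 kcal/mol at B3LYP/6-31G(d), 21.6 kcal/mol at M06-2X/def2-TZVP, 20.1 kcal/mol at ωB97X-D/def2-TZVP and 18.8 kcal/mol at ωB97M-V/def2-TZVP. Read as differences, with B3LYP-D3(BJ)/def2-SVP as the reference, B3LYP/6-31G(d)//B3LYP-D3(BJ)/def2-SVP gives a barrier, counted from the separated molecules, that is 4.1 kcal/mol higher, in electronic energy in the gas phase. In the same way, with B3LYP-D3(BJ)/def2-SVP as the reference, M06-2X/def2-TZVP//B3LYP-D3(BJ)/def2-SVP gives a barrier, counted from the separated molecules, that is 9.1 kcal/mol higher, in electronic energy in the gas phase. Likewise, with B3LYP-D3(BJ)/def2-SVP as the reference, ωB97X-D/def2-TZVP//B3LYP-D3(BJ)/def2-SVP gives a barrier, counted from the separated molecules, that is 7.6 kcal/mol higher, in electronic energy in the gas phase.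

Last comes where the step leads. The path ends on a reaction energy of -64.9 kcal/mol between the minima at the two ends of the path, in electronic energy at ωB97M-V/def2-TZVP//B3LYP-D3(BJ)/def2-SVP in the gas phase. The calculation also holds a reaction energy of -62.7 kcal/mol between the minima at the two ends of the path, in electronic energy at B3LYP-D3(BJ)/def2-SVP in the gas phase. The two sides show a reaction energy of -70.7 kcal/mol between the separate, relaxed molecules of the two sides, in electronic energy at ωB97M-V/def2-TZVP//B3LYP-D3(BJ)/def2-SVP in the gas phase. The blind forecast of -62.0 kcal/mol for the reaction energy in electronic energy between the separate, relaxed molecules of the two sides at ωB97M-V/def2-TZVP//B3LYP-D3(BJ)/def2-SVP in the gas phase turned out 8.7 kcal/mol too high.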